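The forecaster in this case worked blind: it saw the structures, the bonds that change, the level, the medium and what was asked, and it saw none of the numbers of the calculation. The step in front of it was `CC[C:7]#[N+:9][CH2-:3].FC(F)(F)C(F)(F)[CH:8]=[CH2:2]>>CC[C:7]1=[N:9][CH2:3][CH2:2][C@@H:8]1C(F)(F)C(F)(F)F`. As drawn, from left to right, this step is a 1,3-dipolar cycloaddition of a nitrile ylide to an alkene. Partner A is `[CH2-:3][N+:9]#[C:7]CC`, which bears C3, C7 and N9, and partner B is `[CH2:2]=[CH:8]C(F)(F)C(F)(F)F`, which bears C2 and C8.

The drawing alone tells a good deal. In partner A the methylene end C3 is bonded to N9, and N9 is bonded to C7, which carries the ethyl group. N9 bears a formal positive charge and C3 a formal negative one. In partner B the terminal methylene C2 is double-bonded to C8, which carries the pentafluoroethyl group. Two bonds form, C7-C8 and C3-C2. The product as drawn holds a five-membered ring.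

The forecaster reasoned that the filled orbital of the ylide would meet the empty orbital of the alkene. It reasoned that the pentafluoroethyl group would lower that empty orbital and place its larger coefficient on C2. The forecaster concluded that the carbanionic end C3 should reach for C2 first. By the same reasoning C7-C8 should trail and stay long at the transition state. The forecaster expected the two forming bonds to differ in length accordingly, with C3-C2 the shorter. The forecaster judged the dipole highly reactive and the alkene a good acceptor, so the electronic barrier should be small. The forecaster expected the free-energy barrier to stem mostly from bringing two molecules together. Two strong new bonds should make the step strongly exothermic, and the forecaster concluded that the transition state should lie early.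

The calculation locates a saddle point with a single imaginary frequency of 202i cm-1. The optimised structure has C7-C8 at 2.50 Å at the transition state. The forecast of 2.65 Å for C7-C8 turned out 0.15 Å too long, which counts as a hit. The methylene ends of the two partners meet in C3-C2 at 2.54 Å. The forecast of 2.25 Å for C3-C2 turned out 0.29 Å too short. Side by side, C7-C8 at the transition state, 2.50 Å, is shorter than C3-C2, 2.54 Å. The scale for these contacts comes from C7-C8 at 1.54 Å at the product end of the path and C3-C2 at 1.54 Å.

Lengths are one measure of the bonding at this geometry, and electron counts are another. By bond order is meant the Wiberg bond order in the IAO basis, by charge the IAO charge, at B3LYP-D3(BJ)/def2-SVP. Between the partners the saddle point carries a C7-C8 bond order of 0.18 at the transition state and a C3-C2 bond order of 0.22. Inside the partners it has a C8-C2 bond order of 1.71 and a C3-N9 bond order of 1.45. The reaction coordinate itself divides the motion: C7-C8 makes up 22% of the stretching of the two forming bonds in the imaginary mode, and C3-C2 makes up 78% of the stretching of the two forming bonds in the imaginary mode. Progress can also be stated bond by bond: C7-C8 has made 17% of its change in bond order at the transition state, and C3-C2 has made 21% of its change in bond order. The balance between the two appears as a synchronicity of 0.90 at the transition state. The two forming bonds have made 19% of their change in bond order on average at the transition state. The blind forecast that the transition state would be early holds: this is an early transition state.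

Charge moves between the partners over this stretch of the path. Partner A has given up 0.16 e of charge at the transition state, and partner B has taken up 0.16 e of charge at the transition state. Atom by atom, the calculation sets C7 with a charge of -0.06 e at the reactant end of the path beside C7 with a charge of 0.06 e at the transition state. For the alkene end of the other new contact, the pair is C2 with a charge of -0.25 e at the reactant end of the path and C2 with a charge of -0.30 e at the transition state. The separate partners have the HOMO of partner A at -5.3 eV at B3LYP-D3(BJ)/def2-SVP and the LUMO of partner B at -1.0 eV at B3LYP-D3(BJ)/def2-SVP. Across the two possible pairings of filled and empty orbitals, the gap from the HOMO of partner B to the LUMO of partner A at B3LYP-D3(BJ)/def2-SVP, 8.4 eV, is larger than the gap from the HOMO of partner A to the LUMO of partner B at B3LYP-D3(BJ)/def2-SVP, 4.3 eV.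

Energies come next. The setting, unless another is named: free energy (harmonic, 1 M), ωB97M-V/def2-TZVP//B3LYP-D3(BJ)/def2-SVP, the gas phase, with a barrier measured from the separated molecules. The cost of bringing each partner to its saddle-point shape differs: the electronic distortion energy of partner B at B3LYP-D3(BJ)/def2-SVP in the gas phase, 3.2 kcal/mol, is smaller than that of partner A, 7.8 kcal/mol. The same geometry also carries an electronic interaction energy of -15.7 kcal/mol between the two distorted partners at the transition state at B3LYP-D3(BJ)/def2-SVP in the gas phase. For the step as a whole, the calculation arrives at a -61.5 kcal/mol reaction energy at ωB97M-V/def2-TZVP//B3LYP-D3(BJ)/def2-SVP in the gas phase, in free energy (harmonic, 1 M), between the separate, relaxed molecules of the two sides.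

There remains the height of the saddle point. The barrier in free energy (harmonic, 1 M) above the separated molecules in the gas phase, always with the saddle point and the minima on both sides as optimised at B3LYP-D3(BJ)/def2-SVP, comes to 7.1 kcal/mol at B3LYP-D3(BJ)/def2-SVP, 13.1 kcal/mol at B3LYP/6-31G(d), 6.6 kcal/mol at B3LYP-D3(BJ)/6-31G(d), 10.9 kcal/mol at M06-2X/def2-TZVP and 10.9 kcal/mol at ωB97M-V/def2-TZVP. The blind forecast of 16.0 kcal/mol for the barrier in free energy (harmonic, 1 M) above the separated molecules at ωB97M-V/def2-TZVP//B3LYP-D3(BJ)/def2-SVP in the gas phase turned out 5.1 kcal/mol too high.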